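Student: How near does a guess made from the drawn structures alone come to the computed saddle point of this ring closure?

The forecaster could see the two drawn molecules, the list of bonds that change, and the level and medium in which the answer was wanted. It could see no energy, no distance and no bond order. The whole step is `CC(=O)[N-:9][N+:8](C)=[CH2:1].CS[C:3]#[CH:2]>>CS[C:3]1=[CH:2][CH2:1][N:8](C)[N:9]1C(C)=O`, and partner A is `[CH2:1]=[N+:8](C)[N-:9]C(C)=O`, which bears C1, N8 and N9, and partner B is `[CH:2]#[C:3]SC`, which bears C2 and C3. As drawn, C1 is a methylene carbon doubly bonded to the positively charged N8, and N9 carries the formal negative charge and the acetyl group. In the alkyne, C3 bears the methylthio group and C2 bears a hydrogen. C1-C2 forms and N9-C3 forms, so a five-membered ring closes.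

The forecaster reasoned that C1 would be the electrophilic end of its molecule. It thought that the acetyl group should tame the negative charge on N9. The forecaster argued that the sulfur lone pair would push electron density onto C2, so that C2 should attack C1 as the leading contact. It expected N9 to close onto C3 as the lagging contact, so the carbon-carbon distance should be the shorter of the two at the saddle point. For the barrier, the forecaster judged that the acetyl group would make the dipole less nucleophilic, and it thought the alkyne only moderately activated. From one bond being on its way and the other still long, the forecaster concluded that the transition state should be central.

Now to the optimised saddle point, starting with the geometry. It is a true saddle point with a single imaginary frequency of 354i cm-1. The carbon-carbon contact appears as C1-C2 measuring 2.09 Å at the transition state, and the forecast of 2.15 Å for C1-C2 was 0.06 Å too long, which counts as a hit. The nitrogen-carbon contact is found as N9-C3 measuring 2.76 Å; here the forecast of 2.55 Å for N9-C3 was 0.21 Å too short. For scale, the finished ring has C1-C2 measuring 1.51 Å at the product end of the path and N9-C3 measuring 1.42 Å.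

How far along are the two bonds? A word on definitions: charges are IAO charges and bond orders are Wiberg bond orders in the IAO basis, at B3LYP-D3(BJ)/def2-SVP. By that measure C1-C2 has covered 37% of the way to its product bond order at the transition state, while N9-C3 has covered 12% of the way to its product bond order. On average the two forming bonds stand at 24% of their change in bond order. On the position of the saddle point along the path, the blind forecast that the transition state would be central does not hold: the saddle point is early.

What remains is the height of the climb. The convention is this: energies are given in electronic energy at ωB97M-V/def2-TZVP//B3LYP-D3(BJ)/def2-SVP in the gas phase, unless something else is named, and a barrier is counted from the separated molecules. Other functionals applied to the same geometry give other values, among them a 5.6 kcal/mol barrier in electronic energy above the separated molecules at B3LYP-D3(BJ)/def2-TZVP//B3LYP-D3(BJ)/def2-SVP in the gas phase and a 9.2 kcal/mol barrier in electronic energy above the separated molecules at ωB97X-D/def2-TZVP//B3LYP-D3(BJ)/def2-SVP in the gas phase. The ring closure itself comes with a reaction energy in electronic energy between the separate, relaxed molecules of the two sides at ωB97M-V/def2-TZVP//B3LYP-D3(BJ)/def2-SVP in the gas phase that comes to -61.6 kcal/mol. At the reference level the calculation finds an 8.9 kcal/mol barrier in electronic energy above the separated molecules at ωB97M-V/def2-TZVP//B3LYP-D3(BJ)/def2-SVP in the gas phase. The blind forecast of 16.0 kcal/mol for the barrier in electronic energy above the separated molecules at ωB97M-V/def2-TZVP//B3LYP-D3(BJ)/def2-SVP in the gas phase was 7.1 kcal/mol too high.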